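`Cc1ccc([C:6]([O:5][CH2:8][CH:3]=[CH2:4])=[CH2:2])cc1>>Cc1ccc([C:6](=[O:5])[CH2:2][CH2:4][CH:3]=[CH2:8])cc1`

`O=C[C:6]([O:5][CH2:8][CH:3]=[CH2:4])=[CH2:2]>>O=C[C:6](=[O:5])[CH2:2][CH2:4][CH:3]=[CH2:8]`

As drawn, from left to right, either reaction is a Claisen-type [3,3]-sigmatropic rearrangement of an allyl vinyl or allyl aryl ether, sulfide or amine.

Same skeleton in both reactants: O5 carries an allyl chain through C8, with C3 and C4 as its alkene carbons, and on its other side a vinyl unit, C6 double-bonded to the methylene carbon C2. Same bond changes too, in the same step: C2-C4 forms and O5-C8 breaks. C6-O5 rises to a double bond, as does C8-C3, while C2-C6 and C3-C4 each drop to a single bond. The reacting atoms make a ring of six, with a boat shape at the transition state in both.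

The one difference is the group on C6. The 4-methylphenyl member has a benzene ring bonded to C6 through one ring carbon, with a methyl group on the ring carbon opposite. The formyl member has an aldehyde group there, its carbon bonded to C6. C6 belongs to neither C2-C4 nor O5-C8; it is bonded to C2 and to O5, so the group sits next to an end of each.

Both products are ketones with C6 as the carbonyl carbon and a chain running C2, C4, C3, C8 to a terminal alkene. The 4-methylphenyl member gives an aryl ketone, the formyl member a keto-aldehyde.

A barrier means, for both members, the height above the reactant at its lowest located minimum; two barriers that lie 1.0 kcal/mol or less apart count as too close to call; the geometries come from B3LYP-D3(BJ)/def2-SVP for both levels; all barriers here are electronic energies in the gas phase.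

The barriers at B3LYP/def2-SVP are 32.1 kcal/mol for the 4-methylphenyl member and 33.5 kcal/mol for the formyl member: the two lie 1.4 kcal/mol apart, and the 4-methylphenyl member has the lower barrier.

At B3LYP-D3(BJ)/def2-SVP, the 4-methylphenyl member has a barrier of 28.6 kcal/mol and the formyl member one of 30.6 kcal/mol: the two lie 2.0 kcal/mol apart, and the 4-methylphenyl member has the lower barrier.

Set against B3LYP/def2-SVP, B3LYP-D3(BJ)/def2-SVP moves the 4-methylphenyl member's barrier by -3.5 kcal/mol and the formyl member's by -2.9 kcal/mol; the gap, the formyl member's barrier less the 4-methylphenyl member's, goes from +1.4 kcal/mol to +2.0 kcal/mol: a move of 0.6 kcal/mol.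

Among 1,500 counted pairs that 1,538 reactions of the class form, by size, the median move is 3.3 kcal/mol for a barrier and 0.5 kcal/mol for a gap, and eight gaps of ten move by 1.0 kcal/mol or less; of the 877 pairs whose gap is called at B3LYP/def2-SVP, the order at B3LYP-D3(BJ)/def2-SVP is the same in 732, the reverse in none and too close to call in 145; this pair is among those counted.

Turning to a further pair of the class, the gap at B3LYP/def2-SVP stands for the gap at B3LYP-D3(BJ)/def2-SVP, give or take 1.0 kcal/mol in eight cases of ten; a single barrier is another matter: its median move, 3.3 kcal/mol, is at least twice the gap's, 0.5 kcal/mol; the 1.0 kcal/mol comes from the spread of the gaps' moves and says nothing of the error of either level.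

Here the gap moves by 0.6 kcal/mol, which is within the allowance of 1.0 kcal/mol; the order of the two holds, with the 4-methylphenyl member the lower at B3LYP/def2-SVP as at B3LYP-D3(BJ)/def2-SVP.

How often such an estimate holds was counted on some computed cases of the class; for further cases it may hold less often.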